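`C[SiH:8](C)[C:5](c1ccco1)=[O:6]`

Three atoms react in this case, and the drawing gives each its surroundings. Si8 bears two methyl groups and one hydrogen, and its remaining bond goes to C5. C5 is a carbonyl carbon: it holds O6 by a double bond, and its remaining substituent is a furan ring, attached through the ring carbon adjacent to the ring oxygen. The reaction as drawn is `C[SiH:8](C)[C:5](c1ccco1)=[O:6]>>C[SiH:8](C)[O:6][C:5]c1ccco1`. As drawn, from left to right, this step is a 1,2-shift of silicon from carbon to oxygen in an acylsilane. Each side of the arrow holds a single neutral molecule, and the two molecules share one formula: the atoms are the same, and their connections differ. The new bond on the product side is Si8-O6, which forms between the silicon and the oxygen of the carbonyl group. Si8-C5 breaks in the same step, and C5-O6 drops to a single bond. On the reactant side O6 is a terminal oxygen, bonded to C5 alone; on the product side it stands between Si8 and C5 as a bridging oxygen. Counting the double bond twice, C5 carries four bonds in the reactant and two in the product. The product is drawn as an oxygen-substituted carbene, with C5 as its carbene carbon, and the silyl group now stands on O6. The geometries, the harmonic frequencies and the energies all come from one level, B3LYP-D3(BJ)/def2-SVP in the gas phase; the class is one in which one molecule becomes another; for both reaction energies the reactant side's energy is taken off the product side's: a difference between the reactant and the product, each at its lowest located minimum; free energies are for ideal gases at 298.15 K, each species at 1 atm. This step's reaction energy: 28.7 kcal/mol in electronic energy, 28.2 kcal/mol in free energy; the correction is -0.5 kcal/mol. This correction is made of -0.6 kcal/mol in zero-point energy and thermal enthalpy and +0.1 kcal/mol in the entropy term. For the 14,077 computed steps of whatever class in which one molecule becomes another, the largest with 26 non-hydrogen atoms, the median correction is 0.0 kcal/mol, four in five from -1.7 kcal/mol to +2.8 kcal/mol; so a step of no known class is estimated by its electronic reaction energy unchanged, with 2.8 kcal/mol as the margin. Narrowed to this class (105 counted steps) the median correction is -0.8 kcal/mol and four in five fall between -1.5 kcal/mol and -0.1 kcal/mol; the step told here stands inside that range. With the class known, take 0.8 kcal/mol off a further step's electronic reaction energy to get the one in free energy, with a margin of 0.7 kcal/mol (how far that range reaches from its median); it is the correction's spread that the margin measures: how accurate the reaction energy is at this level is another matter. Here the rule by the count of molecules leaves 28.7 kcal/mol as it stands, and the calculation gives 28.2 kcal/mol: a gap of 0.5 kcal/mol, inside that rule's margin of 2.8 kcal/mol. The class's rule, worked likewise: 28.7 kcal/mol less 0.8 kcal/mol gives 27.9 kcal/mol, 0.3 kcal/mol from the computed 28.2 kcal/mol, inside the class's margin of 0.7 kcal/mol; of the two the class's rule lands nearer.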